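`CCC(=O)[N-:9][N+:7](C)=[CH2:5].c1cc([C:8]#[CH:1])co1`

Take the labels C5, C1, N9 and C8 in this reaction and ask which bonds have to be made and which broken: `CCC(=O)[N-:9][N+:7](C)=[CH2:5].c1cc([C:8]#[CH:1])co1>>CCC(=O)[N:9]1[N:7](C)[CH2:5][CH:1]=[C:8]1c1ccoc1`. The step drawn here, read from left to right, is a 1,3-dipolar cycloaddition of an azomethine imine to an alkyne. What are the two molecules? The first, `[CH2:5]=[N+:7](C)[N-:9]C(=O)CC`, has a methylene carbon, C5, joined by a double bond to N7, and N7 carries the positive charge and a methyl group. N7 is also bonded to N9, which carries the negative charge and a propanoyl group. The second, `[CH:1]#[C:8]c1ccoc1`, is a furan with an ethynyl group on a ring carbon that has no bond to the oxygen. Its alkyne has two carbons: C1, the terminal one, bears a hydrogen, and C8 bears the furan ring. Which bonds do you have to make? C5-C1 forms at one end of the alkyne, and N9-C8 forms at the other. Nothing has to break outright, yet two drawn bonds change: C5-N7 drops to a single bond, and C1-C8 drops to a double bond. What do you have at the end? In `CCC(=O)[N:9]1[C:8](c2ccoc2)=[CH:1][CH2:5][N:7]1C` the formal charges on N7 and N9 are gone, and a new ring of five atoms stands: N9, N7, C5, C1 and C8. C5 is now a methylene carbon between N7 and C1, C1 bears one hydrogen, and C8 bears the furan ring and N9. Harmonic frequencies, geometries and energies all come from B3LYP-D3(BJ)/def2-SVP; ideal gases, 1 atm each, 298.15 K; both barriers are heights above the separated molecules; throughout this class two molecules meet at the saddle point. A Gibbs free energy of activation adds to the electronic barrier the changes in zero-point energy, thermal enthalpy and, times minus the temperature, entropy. This step has an electronic barrier of 6.9 kcal/mol; in free energy it stands at 20.8 kcal/mol: a correction of +13.9 kcal/mol. At the saddle point the two partners travel and tumble as one body; the free motion that is lost shows in the entropy term, +13.4 kcal/mol by itself. 392 steps of the class are counted: their median correction is +13.9 kcal/mol, and four of five run from +12.7 kcal/mol to +15.4 kcal/mol; this step's correction lies inside that range. For a further step of the class: its electronic barrier plus 13.9 kcal/mol, margin 1.5 kcal/mol: enough in at least four of five counted steps. Checked on this step itself: 20.8 kcal/mol from the rule, 20.8 kcal/mol from the calculation, a distance of 0.0 kcal/mol, inside the margin.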